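Start with what the forecaster could see, and what it could not. It saw the structures, the bonds that change, the level and the medium, and it saw no number of the calculation. You are in the same seat for the next few minutes, so let us look at the same drawing.

Here is the step as drawn: `CC(C)[C@@:4](c1ccco1)([C:9](=[O:2])[O-:8])[N+:3](=O)[O-:7]>>CC(C)/[C:4](c1ccco1)=[N+:3](/[O-])[O-:7].[C:9](=[O:2])=[O:8]`. As drawn, from left to right, this step is a loss of carbon dioxide from a nitroacetate anion.

What stands on the left? C4 carries four groups: an isopropyl group, a furan ring, the nitro group through N3, and the carboxylate through C9. What stands on the right? C9 has gone off as carbon dioxide, and C4 keeps its other three groups. So one bond breaks, and that is C9-C4. O8-C9 rises to a double bond, C4-N3 rises to a double bond, and the double bond from N3 to the unlabelled nitro oxygen drops to a single bond, in the same step.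

What would you make of that with no computer at hand? The forecaster reasoned that the nitro group would take up the electron pair left on C4. It judged that group the decisive one among those on C4. The forecaster thought the carbon-carbon cleavage would be electronically cheap, since the charge would come to sit on the two nitro oxygens. The furan ring should add a little further delocalization. Carbon dioxide should leave as a very stable neutral molecule.

And how high would the barrier be? The forecaster reasoned that it would lie below that of a carboxylate with no activating group, but it thought the barrier would not be negligible. It argued that a full carbon-carbon bond would have to stretch past its normal length before the charge had moved onto the nitro oxygens. The forecaster guessed one figure for the barrier and one length for C9-C4 at the transition state. The forecaster pictured the carboxylate already bending toward linearity and C4 partly flattened, which would put the transition state in the central region of the path.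

Now we turn to the calculation, and you need its ground rules. What follows is electronic energy at PBE0-D3(BJ)/def2-TZVP on geometries from B3LYP-D3(BJ)/ma-def2-SVP (with p functions on hydrogen) in a conductor-like polarizable continuum model of water, with each barrier counted from the reactant at its lowest located minimum, wherever nothing else is named; the geometries were optimised in that medium too.

How high is the climb? The calculation gives a barrier that comes to 9.6 kcal/mol in electronic energy above the reactant at its lowest located minimum at PBE0-D3(BJ)/def2-TZVP//B3LYP-D3(BJ)/ma-def2-SVP (with p functions on hydrogen) in a conductor-like polarizable continuum model of water. The blind forecast of 18.0 kcal/mol for the barrier in electronic energy above the reactant at its lowest located minimum at PBE0-D3(BJ)/def2-TZVP//B3LYP-D3(BJ)/ma-def2-SVP (with p functions on hydrogen) in a conductor-like polarizable continuum model of water proved 8.4 kcal/mol too high. On the far side of the step stands a reaction energy that comes to 3.3 kcal/mol in electronic energy between the separate, relaxed molecules of the two sides at PBE0-D3(BJ)/def2-TZVP//B3LYP-D3(BJ)/ma-def2-SVP (with p functions on hydrogen) in a conductor-like polarizable continuum model of water.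

What does the structure at the top look like? It carries a single imaginary frequency of 309i cm-1. Now take the breaking bond: the optimised path has C9-C4 at 1.60 Å at the reactant end of the path, and then C9-C4 at 2.15 Å at the transition state. The forecast of 2.15 Å for C9-C4 proved exactly right, which counts as a hit.

You will want the electrons next. The bond orders are of Wiberg's kind, in the IAO basis and the charges are IAO charges, at B3LYP-D3(BJ)/ma-def2-SVP (with p functions on hydrogen). The departing carbon carries 0.52 e on C9 at the reactant end of the path, and then 0.59 e on C9 at the transition state. The carbon it leaves behind carries 0.01 e on C4 at the reactant end of the path, and then -0.07 e on C4 at the transition state.

What of the bonds around them? In the carbon dioxide fragment you find a bond order of 1.74 for O8-C9 and a bond order of 1.74 for C9-O2. On the nitro side you find a bond order of 1.13 for C4-N3 and a bond order of 1.33 for N3-O7. The breaking bond itself has a bond order of 0.31 for C9-C4. C9-C4 stands at 62% of its change in bond order. That leaves the place of the saddle point on the path: the blind forecast that the transition state would be central does not hold: the saddle point is late.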